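`C[C@@H:6]1[C:1](c2cccc([N+](=O)[O-])c2)=[CH:9][CH2:8][S:5]1(=O)=O`

C6 carries a methyl group and a hydrogen and is bonded to S5, the sulfur that bears two oxygens. Its neighbour C1 carries a phenyl ring with a nitro group in the meta position, and C1 is doubly bonded to C9. C8 is a methylene group between C9 and S5. The methyl group and the aryl ring thus stand on adjacent atoms of a five-membered ring made of S5, C6, C1, C9 and C8.

The step as drawn is `C[C@@H:6]1[C:1](c2cccc([N+](=O)[O-])c2)=[CH:9][CH2:8][S:5]1(=O)=O>>C/[CH:6]=[C:1](\c1cccc([N+](=O)[O-])c1)[CH:9]=[CH2:8].O=[S:5]=O`.

The step drawn here, read from left to right, is a cheletropic loss of sulfur dioxide from a 3-sulfolene to a diene.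

Which bonds must change? C6-S5 and C8-S5 break, and S5 leaves with its two oxygens. C6-C1 rises to a double bond, C9-C8 rises to a double bond, and C1-C9 drops to a single bond. In the diene the methyl group stands on C6, the aryl ring stands on C1, and C8 is a methylene end.

Where do the structures of this step come from? The saddle point and the minima on both sides were optimised at B3LYP-D3(BJ)/def2-SVP. Every other level here is a single point on those geometries.

That leaves the energies open. How high is the barrier at each level, and what separates the two sides of the step? What follows is electronic energy at B3LYP-D3(BJ)/def2-SVP in the gas phase wherever nothing else is named, with each barrier counted from the reactant at its lowest located minimum.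

What does the first of the other levels do to the barrier? Set against B3LYP-D3(BJ)/def2-SVP, M06-2X/def2-TZVP//B3LYP-D3(BJ)/def2-SVP raises the barrier, counted from the reactant at its lowest located minimum, by 11.2 kcal/mol, both in electronic energy in the gas phase.

And the second, which has the same basis set as the level of the geometries? Set against B3LYP-D3(BJ)/def2-SVP, PBE0-D3(BJ)/def2-SVP//B3LYP-D3(BJ)/def2-SVP raises the barrier, counted from the reactant at its lowest located minimum, by 7.0 kcal/mol, both in electronic energy in the gas phase.

With both shifts settled, how high does the saddle point stand above the reactant? Keeping the structures of the saddle point and of the minima on both sides as B3LYP-D3(BJ)/def2-SVP gave them, the barrier in electronic energy above the reactant at its lowest located minimum in the gas phase is 19.3 kcal/mol at B3LYP-D3(BJ)/def2-SVP, 30.5 kcal/mol at M06-2X/def2-TZVP and 26.3 kcal/mol at PBE0-D3(BJ)/def2-SVP.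

One question remains: what energy lies between the ring and the two products, `C=C/C(=C/C)c1cccc([N+](=O)[O-])c1` and `O=S=O`? The step comes with a reaction energy of 9.2 kcal/mol in electronic energy between the separate, relaxed molecules of the two sides at B3LYP-D3(BJ)/def2-SVP in the gas phase. Next stands a reaction energy of 17.0 kcal/mol in electronic energy between the separate, relaxed molecules of the two sides at M06-2X/def2-TZVP//B3LYP-D3(BJ)/def2-SVP in the gas phase. The third entry for this step is a reaction energy of 20.3 kcal/mol in electronic energy between the separate, relaxed molecules of the two sides at PBE0-D3(BJ)/def2-SVP//B3LYP-D3(BJ)/def2-SVP in the gas phase.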